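`C/[N+:4]([CH2-:9])=[CH:3]/C.CO[CH:5]=[CH2:2]>>CO[C@@H:5]1[CH2:9][N:4](C)[C@H:3](C)[CH2:2]1`

`C/[N+:4]([CH2-:9])=[CH:3]/C.C[CH:5]=[CH2:2]>>C[N:4]1[CH2:9][C@@H:5](C)[CH2:2][C@H:3]1C`

The two reactions drawn here belong to one class: read from left to right, each is a 1,3-dipolar cycloaddition of an azomethine ylide to an alkene.

In the methoxy member and the methyl member alike, the three-atom partner is the same molecule: C3, N4 and C9 form a chain in which C3-N4 is drawn as a double bond, N4 bears the formal positive charge, and C9, a methylene end, bears the formal negative charge. One methyl group sits on C3 and another on N4. The other partner in each reaction is an alkene with the double bond C2-C5, and C2 is a methylene end. Two bonds form, C3-C2 and C9-C5, and no bond breaks. C3-N4 drops to a single bond, and C2-C5 drops to a single bond. The one group that differs stands on C5: a methoxy group, joined through its oxygen, in the methoxy member, and a methyl group in the methyl member. C5 gains a bond in the reaction, and the group sits directly on it. Each product is a neutral saturated ring of five atoms, running N4, C9, C5, C2, C3, with methyl groups on N4 and C3 and the varied group on C5.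

A gap is called only where it is larger than 1.0 kcal/mol; the geometries come from B3LYP-D3(BJ)/def2-SVP for both levels; the two barriers have the same kind of zero: the separated molecules; all barriers here are electronic energies in the gas phase.

For the methoxy member the barrier at M06-2X/def2-TZVP is 4.8 kcal/mol, for the methyl member it is 2.2 kcal/mol, a gap of 2.6 kcal/mol with the methyl member as the lower.

The methoxy member comes to a barrier of 4.7 kcal/mol at ωB97M-V/def2-TZVP, the methyl member to one of 2.5 kcal/mol; the gap is 2.2 kcal/mol, and the lower barrier is the methyl member's.

Between M06-2X/def2-TZVP and ωB97M-V/def2-TZVP the two barriers move by -0.1 kcal/mol (the methoxy member) and +0.3 kcal/mol (the methyl member); the methyl member's barrier less the methoxy member's makes a gap of -2.6 kcal/mol before the change and of -2.2 kcal/mol after, a move of 0.4 kcal/mol.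

With 128 pairs of 141 reactions of this class counted, a single barrier moves by a median of 0.2 kcal/mol, the gap of a pair by a median of 0.2 kcal/mol, signs left aside; eight of ten gaps stay within 0.4 kcal/mol; counted over the 89 pairs whose gap is called at M06-2X/def2-TZVP: the same order at ωB97M-V/def2-TZVP in 85, the other order in none, too close to call in 4; the count takes in this pair too.

With a further pair of the class in view, what the gap is at M06-2X/def2-TZVP serves as the estimate at ωB97M-V/def2-TZVP, and eight of ten stay within 0.4 kcal/mol of that; the barriers themselves move no further in this class: 0.2 kcal/mol in the median against 0.2 kcal/mol; none of these numbers says how accurate either level is.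

Worked on this pair: a move of 0.4 kcal/mol, within the allowance of 0.4 kcal/mol; and the order stands: the lower barrier is the methyl member's at M06-2X/def2-TZVP and at ωB97M-V/def2-TZVP.

How often such an estimate holds was counted on some computed cases of the class; for further cases it may hold less often.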